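The forecaster thought of one coupled event on seeing the structures. The drawing behind that thought is `CC(C)(C)O[CH2:9][C:2](=O)[N:1]=[N+:7]=[N-:3]>>CC(C)(C)O[CH2:9][N:1]=[C:2]=O.[N:7]#[N:3]`. The step drawn here, read from left to right, is a Curtius rearrangement.

What can be read off before any number is asked for? On the left, C9 is a methylene that carries the tert-butoxy group through its oxygen, and it is bonded to the carbonyl carbon C2. C2 in turn bears the azide chain of N1, N7 and N3. On the right, C9 is bonded to N1, N1 is bonded to C2, and N7 and N3 have left as dinitrogen. So C9-C2 breaks, C9-N1 forms and N1-N7 breaks.

What has to be known next is how hard this is. The forecaster reasoned that a group moving onto nitrogen would benefit from bearing partial positive charge. It reasoned that the ether oxygen next to C9 could donate lone-pair density into that carbon. A group like this should migrate more easily than a plain alkyl chain, and the barrier should sit somewhat below that of a simple alkyl analogue.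

And the look of the saddle point? The forecaster pictured C9 roughly midway between its old and new partners. C9-C2 should be elongated beyond a normal single bond and still short of broken. N1-N7 should be stretched too, with the loss of dinitrogen advanced and still incomplete. The forecaster concluded that bond breaking and forming would both be partly progressed, and that the transition state would be central rather than clearly early or late.

Each of those claims needs a number. How high is the climb? The level is ωB97M-V/def2-TZVP//B3LYP-D3(BJ)/def2-SVP in the gas phase and the energies are given in electronic energy, unless something else is named; a barrier is counted from the reactant at its lowest located minimum. How much does the answer move with the method? On the geometries optimised at B3LYP-D3(BJ)/def2-SVP, the saddle point's and those of the minima on both sides, the barrier in electronic energy above the reactant at its lowest located minimum in the gas phase comes to 35.0 kcal/mol at B3LYP-D3(BJ)/def2-SVP, 30.2 kcal/mol at B3LYP-D3(BJ)/6-31G(d), 33.1 kcal/mol at M06-2X/6-31G(d), 33.2 kcal/mol at ωB97X-D/def2-TZVP and 28.9 kcal/mol at ωB97M-V/def2-TZVP. The blind forecast of 26.0 kcal/mol for the barrier in electronic energy above the reactant at its lowest located minimum at ωB97M-V/def2-TZVP//B3LYP-D3(BJ)/def2-SVP in the gas phase was 2.9 kcal/mol too low.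

Is the gas phase a safe place to stop? Going from the gas phase to a conductor-like polarizable continuum model of acetonitrile at B3LYP-D3(BJ)/def2-SVP, in electronic energy, lowers the barrier, counted from the reactant at its lowest located minimum, by 1.2 kcal/mol. With the other model of the same solvent, going from the gas phase to the SMD (solvation model based on density) continuum model of acetonitrile at B3LYP-D3(BJ)/def2-SVP, in electronic energy, moves the barrier, counted from the reactant at its lowest located minimum, by 0.7 kcal/mol, which counts as about the same.

And the energy balance of the whole step? The calculation arrives at a -57.6 kcal/mol reaction energy in electronic energy between the separate, relaxed molecules of the two sides at ωB97M-V/def2-TZVP//B3LYP-D3(BJ)/def2-SVP in the gas phase.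

The bonds come next, one at a time. Bond orders are Wiberg bond orders in the IAO basis and charges are IAO charges, at B3LYP-D3(BJ)/def2-SVP. Take the carbon-carbon bond that has to break. The optimised structures take it from C9-C2 measuring 1.52 Å at the reactant end of the path to C9-C2 measuring 1.64 Å at the transition state. The forecast of 1.88 Å for C9-C2 was 0.24 Å too long.

What about the nitrogen-nitrogen bond that has to go? Here the path runs from N1-N7 measuring 1.24 Å at the reactant end of the path to N1-N7 measuring 1.74 Å at the transition state. The forecast of 1.62 Å for N1-N7 was 0.12 Å too short, which counts as a hit.

The new bond needs its own check. Its distance is C9-N1 measuring 2.25 Å and then C9-N1 measuring 1.45 Å at the product end of the path.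

Which motion carries the molecule across the saddle point? The crossing runs along a single imaginary frequency of 615i cm-1. N1-N7 makes up 76% of the stretching of the three forming and breaking bonds in the imaginary mode. C9-C2 makes up 10% of the stretching of the three forming and breaking bonds in the imaginary mode, and C9-N1 makes up 14% of the stretching of the three forming and breaking bonds in the imaginary mode.

Does the charge on the leaving nitrogen answer to that motion? The atom N7 holds 0.36 e on N7 at the reactant end of the path and then 0.15 e on N7 at the transition state.

How far has each bond come by the crossing? The three bond orders in question are C9-N1 with a bond order of 0.12, C9-C2 with a bond order of 0.73 and N1-N7 with a bond order of 0.53. C9-N1 has made 11% of its change in bond order. C9-C2 has made 23% of its change in bond order. N1-N7 has made 63% of its change in bond order. On average the three forming and breaking bonds stand at 33% of their change in bond order.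

Where does that put the saddle point on the path? The blind forecast that the transition state would be central does not hold: this is an early transition state.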